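In `COC[C@@H:8]1[CH2:4][N:5]1[N:3]=O>>COC[CH:8]=[CH2:4].O=[N+:3]=[N-:5]` two bonds must break, C8-N5 and C4-N5, and both of them belong to the ring. The reactant is a three-membered ring of two carbons and one nitrogen, with a nitroso group on the nitrogen and a methoxymethyl group on one ring carbon. C8 carries that methoxymethyl group, while C4 is a methylene end. Between the two ring carbons, C8-C4 rises to a double bond. N5 leaves with N3 and its oxygen, and N5-N3 gains double-bond character. As drawn, from left to right, this step is a cheletropic loss of nitrous oxide from an N-nitrosoaziridine.

How high is the saddle point between these two ends? And which of several correct numbers deserves the name of barrier: in which kind of energy, and counted from which zero? Unless something else is named, an energy here is an electronic energy at ωB97M-V/def2-TZVP on geometries from B3LYP-D3(BJ)/def2-SVP in the gas phase, and a barrier is counted from the reactant at its lowest located minimum. For this saddle point the calculation gives a barrier in electronic energy above the reactant at its lowest located minimum at ωB97M-V/def2-TZVP//B3LYP-D3(BJ)/def2-SVP in the gas phase that comes to 27.7 kcal/mol.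

Vibrations enter with the next kind of energy, and the computed result is a barrier in electronic energy with zero-point energy above the reactant at its lowest located minimum at ωB97M-V/def2-TZVP//B3LYP-D3(BJ)/def2-SVP in the gas phase that comes to 25.4 kcal/mol. The step then shows a barrier in enthalpy above the reactant at its lowest located minimum at ωB97M-V/def2-TZVP//B3LYP-D3(BJ)/def2-SVP in the gas phase that comes to 25.6 kcal/mol. The free energy of activation is the difference in Gibbs free energy between the saddle point and the reactant, the quantity that enters the rate constant in transition-state theory. With every mode treated as harmonic, the calculation arrives at a barrier in free energy (harmonic, 1 atm) above the reactant at its lowest located minimum at ωB97M-V/def2-TZVP//B3LYP-D3(BJ)/def2-SVP in the gas phase that comes to 24.8 kcal/mol. Grimme's treatment of the low modes gives a barrier in free energy (low modes after Grimme, 1 atm) above the reactant at its lowest located minimum at ωB97M-V/def2-TZVP//B3LYP-D3(BJ)/def2-SVP in the gas phase that comes to 25.1 kcal/mol. The molar standard state appears in a barrier in free energy (harmonic, 1 M) above the reactant at its lowest located minimum at ωB97M-V/def2-TZVP//B3LYP-D3(BJ)/def2-SVP in the gas phase that comes to 24.8 kcal/mol. Combined with the low-mode treatment, it gives a barrier in free energy (low modes after Grimme, 1 M) above the reactant at its lowest located minimum at ωB97M-V/def2-TZVP//B3LYP-D3(BJ)/def2-SVP in the gas phase that comes to 25.1 kcal/mol.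

From where does the count start? The left of the arrow holds one molecule, so the count starts from that molecule. Its lowest minimum is one starting point. The minimum at the reactant end of the path is another, and from this one the calculation reports a barrier in electronic energy above the minimum at the reactant end of the path at ωB97M-V/def2-TZVP//B3LYP-D3(BJ)/def2-SVP in the gas phase that comes to 27.7 kcal/mol.

Where does the step lead? The path shows a -24.4 kcal/mol reaction energy in electronic energy between the minima at the two ends of the path at B3LYP-D3(BJ)/def2-SVP in the gas phase. The step has a -22.6 kcal/mol reaction energy in electronic energy between the minima at the two ends of the path at ωB97M-V/def2-TZVP//B3LYP-D3(BJ)/def2-SVP in the gas phase.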